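`N#Cc1ccc([CH:2]=[CH2:9])cc1.FC(F)(F)[C:8](=[O:6])[O:5][OH:1]`

What does replacing the methyl group on C8 of the peroxy acid by a trifluoromethyl group do to this oxygen transfer onto the alkene?

Good question, so let us take it slowly and begin with the drawings. The alkene `[CH2:9]=[CH:2]c1ccc(C#N)cc1` carries a ring with a para cyano group on C2 and has a methylene end at C9. It meets the peroxy acid `[O:6]=[C:8]([O:5][OH:1])C(F)(F)F` in one member and `C[C:8](=[O:6])[O:5][OH:1]` in the other. Each acid has O1 bonded to H1 and to O5, O5 is bonded to C8, and C8 bears the carbonyl oxygen O6. The trifluoromethyl reaction, as drawn, is `N#Cc1ccc([CH:2]=[CH2:9])cc1.FC(F)(F)[C:8](=[O:6])[O:5][OH:1]>>N#Cc1ccc([C@H:2]2[CH2:9][O:1]2)cc1.FC(F)(F)[C:8]([OH:6])=[O:5]`. C9-O1, C2-O1 and H1-O6 form, while O1-H1 and O1-O5 break. The varied group sits on C8, which stands on none of those five bonds and is directly joined to O5 and O6, two atoms that do.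

Now think from the structures alone. The forecaster reasoned that the trifluoromethyl group would pull density away from the peroxide oxygens and make O1 a stronger electrophile. The forecaster expected O6 to receive H1 more readily in the trifluoromethyl member and the departing acid fragment to leave more easily. The forecaster thought that the para cyano group would make the alkene a sluggish partner and that the gap between the two oxidants should show clearly. The forecaster concluded that the trifluoromethyl member would have the lower barrier and judged the gap from general experience.

Energies are given in electronic energy at ωB97M-V/def2-TZVP//B3LYP-D3(BJ)/def2-SVP in the gas phase and a barrier is counted from the separated molecules, unless something else is named. On the direction of the effect, the blind forecast that the trifluoromethyl member would have the lower barrier holds: the barrier in electronic energy above the separated molecules at ωB97M-V/def2-TZVP//B3LYP-D3(BJ)/def2-SVP in the gas phase for the methyl member, 26.0 kcal/mol, is higher than that for the trifluoromethyl member, 19.5 kcal/mol. The blind forecast of 5.5 kcal/mol for the gap by which the trifluoromethyl member would lie below the other, both barriers taken in electronic energy above the separated molecules at ωB97M-V/def2-TZVP//B3LYP-D3(BJ)/def2-SVP in the gas phase, came out 1.0 kcal/mol too small, which counts as a hit. Read from one member to the other, the barrier in electronic energy above the separated molecules at ωB97M-V/def2-TZVP//B3LYP-D3(BJ)/def2-SVP in the gas phase of the methyl member lies 6.5 kcal/mol above that of the trifluoromethyl member.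

Now look at each member's transition state. The next bond to ask about is H1-O6, on the oxygen joined to C8. H1-O6 at the transition state of the trifluoromethyl member, 1.75 Å, is longer than that bond at the transition state of the methyl member, 1.64 Å. By this distance, the forecaster's expectation that O6 would receive H1 more readily in the trifluoromethyl member is not borne out. Then comes the other side of O1, where the alkene carbon C9 meets it. Bond orders are Wiberg bond orders in the IAO basis, at B3LYP-D3(BJ)/def2-SVP. C9-O1 at the transition state of the methyl member, 1.90 Å, is shorter than that bond at the transition state of the trifluoromethyl member, 1.99 Å, and the share of its change in bond order that C9-O1 has made at the transition state of the methyl member, 44%, is larger than that at the transition state of the trifluoromethyl member, 37%. The two members are about the same in the C2-O1 distance, the O1-H1 distance, the share of its change in bond order that C2-O1 has made, the share of its change in bond order that H1-O6 has made, the share of its change in bond order that O1-H1 has made and the share of its change in bond order that O1-O5 has made, all at the transition state.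

Within each member, the bonds can be compared pair by pair. At the transition state of the trifluoromethyl member, C2-O1 is less advanced than C9-O1, and at the transition state of the trifluoromethyl member, O1-H1 is less advanced than O1-O5. At the transition state of the methyl member, O1-O5 and C9-O1 are about equally far along, and at the transition state of the methyl member, C9-O1 is further along than C2-O1. For the position along the path, the transition state is early in both members. As for where the step ends, the reaction energy in electronic energy between the separate, relaxed molecules of the two sides at ωB97M-V/def2-TZVP//B3LYP-D3(BJ)/def2-SVP in the gas phase for the methyl member, -48.6 kcal/mol, is higher than that for the trifluoromethyl member, -52.0 kcal/mol.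

Does the H1-O6 distance at the transition state go along with the barrier in this pair?

In this pair the lower barrier in electronic energy above the separated molecules at ωB97M-V/def2-TZVP//B3LYP-D3(BJ)/def2-SVP in the gas phase goes with the longer H1-O6 distance at the transition state.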